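The reactant is built on a five-membered ring that holds one nitrogen. In `CC(=O)OC[C:8]1=[CH:10][N:5](C)[C:2](=[O:1])[C:9]1=[O:3]`, N5 bears a methyl group and is bonded to C2, which carries the carbonyl oxygen O1. C2 is bonded in turn to C9, which carries the carbonyl oxygen O3. C8, next to C9, bears the acetoxymethyl side chain and is double-bonded to C10, and C10 closes the ring at N5. The step as drawn is `CC(=O)OC[C:8]1=[CH:10][N:5](C)[C:2](=[O:1])[C:9]1=[O:3]>>CC(=O)OC[C:8](/[CH:10]=[N:5]/C)=[C:9]=[O:3].[C-:2]#[O+:1]`. The step drawn here, read from left to right, is a loss of carbon monoxide from a pyrrole-2,3-dione to an imidoylketene. Two bonds break, N5-C2 and C2-C9, so C2 leaves with O1 as carbon monoxide. In the drawn open chain, N5-C10 rises to a double bond, C8-C10 drops to a single bond and C9-C8 rises to a double bond, while in the carbon monoxide C2-O1 rises to a triple bond.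

The forecaster reasoned that C2-C9 would be the weak bond because it joined two carbonyl carbons. The forecaster thought of N5-C2 as a strong amide bond that would resist cleavage until N5 could donate into the forming imine with C10. C2-C9 should therefore lengthen first, and N5-C2 should sever only afterwards. The forecaster pictured a path in two stages. The second stage would be a slide from an open form still bound to carbon monoxide to the free products. The forecaster judged that the transition state would lie central on the path. The forecaster reasoned that the barrier would come from the first cleavage, partly offset by the gain from forming the ketene and carbon monoxide.

Now the path. Unless something else is named, barriers are counted from the minimum at the reactant end of the path and given in electronic energy, in the gas phase, at B3LYP-D3(BJ)/def2-SVP. The charges are IAO charges and the bond orders are of Wiberg's kind, in the IAO basis. At N5-C2 and C2-C9, the point at 3% of the stretch of the path in which the bonds change has an electronic energy at B3LYP-D3(BJ)/def2-SVP in the gas phase of 8.9 kcal/mol above the minimum at the reactant end of the path, with 1.43 Å for N5-C2 (bond order 1.05), 1.71 Å for C2-C9 (0.79). Then, for N5-C2 and C2-C9 again, the point at 59% of that stretch has an energy of 44.8 kcal/mol, with 2.15 Å for N5-C2 (bond order 0.28), 2.27 Å for C2-C9 (0.24). The point at 59% of that stretch is not the path's end: its energy stands 7.8 kcal/mol above the minimum at the product end of the path. The step has a reaction energy of 37.0 kcal/mol between the minima at the two ends of the path, in electronic energy at B3LYP-D3(BJ)/def2-SVP in the gas phase.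

Where does the transition state lie? The blind forecast that the transition state would be central does not hold: the two breaking bonds have made 74% of their change in bond order at the transition state, on average: by that measure (under 40% early, over 60% late) it is late; where it lies on the way, in per cent of the stretch, is another measure. Do N5-C2 and C2-C9 change together or one after the other? The blind forecast that C2-C9 would change before N5-C2 along the path is one that the half-change points lean against: they put N5-C2 ahead, though not by enough on every measure for a firm call. N5-C2 reaches half of its change at 36% of the stretch of the path in which the bonds change, and C2-C9 reaches half of its change at 43% of that stretch.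

As for the form of the profile, the blind forecast that the path would run in two stages does not hold: the path has a single stage. For the barrier, the calculation gives a 42.6 kcal/mol barrier above the minimum at the reactant end of the path, in electronic energy at ωB97M-V/def2-TZVP//B3LYP-D3(BJ)/def2-SVP in the gas phase. The path itself has a 44.8 kcal/mol barrier above the minimum at the reactant end of the path, in electronic energy at B3LYP-D3(BJ)/def2-SVP in the gas phase. The blind forecast of 36.0 kcal/mol for the barrier in electronic energy above the minimum at the reactant end of the path at B3LYP-D3(BJ)/def2-SVP in the gas phase came out 8.8 kcal/mol too low. B3LYP-D3(BJ)/def2-SVP puts this step's reaction energy too high: on the same geometries ωB97M-V/def2-TZVP gives +28.1 kcal/mol.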